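Notes to self on one swapped group. The ring `C[c:8]1[n:7][n:6][cH:2][n:5][n:3]1` has a methyl group on C8 and a hydrogen on C2. The alkene `[CH2:1]=[CH:11]C(F)(F)C(F)(F)F` has a pentafluoroethyl group on C11, and C1 is a bare methylene end. In the methyl member the alkene is `[CH2:1]=[CH:11]C`, with a methyl group on C11 and the same ring. Drawn out for the pentafluoroethyl member: `C[c:8]1[n:7][n:6][cH:2][n:5][n:3]1.FC(F)(F)C(F)(F)[CH:11]=[CH2:1]>>C[C@@:8]12[N:7]=[N:6][C@@H:2]([N:5]=[N:3]1)[CH2:1][C@H:11]2C(F)(F)C(F)(F)F`. C8-C11 forms and C2-C1 forms. The changed group sits directly on C11, an atom that gains a bond.

The forecaster reasoned that the four ring nitrogens pulled density from C8 and C2 and that electron flow from the alkene into the ring would control the barrier. It reasoned that a methyl group would push the filled orbital of the alkene up towards the empty orbital of the ring. The forecaster expected the five fluorines to pull that filled orbital down and raise the barrier. The forecaster also expected lone pairs on the fluorines to repel N7 and N3 and add to the penalty. The forecaster expected the methyl member to have the lower barrier, and it guessed a definite gap between the two.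

What follows is electronic energy at ωB97M-V/def2-TZVP on geometries from B3LYP-D3(BJ)/def2-SVP in the gas phase wherever nothing else is named, with each barrier counted from the separated molecules. As to the ordering of the pair, the blind forecast that the methyl member would have the lower barrier holds: the barrier in electronic energy above the separated molecules at ωB97M-V/def2-TZVP//B3LYP-D3(BJ)/def2-SVP in the gas phase for the methyl member, 13.7 kcal/mol, is lower than that for the pentafluoroethyl member, 17.1 kcal/mol. The blind forecast of 4.0 kcal/mol for the gap by which the methyl member would lie below the other, both barriers taken in electronic energy above the separated molecules at ωB97M-V/def2-TZVP//B3LYP-D3(BJ)/def2-SVP in the gas phase, came out 0.6 kcal/mol too large, which counts as a hit. With the group on C11 swapped, the barrier in electronic energy above the separated molecules at ωB97M-V/def2-TZVP//B3LYP-D3(BJ)/def2-SVP in the gas phase of the pentafluoroethyl member lies 3.4 kcal/mol above that of the methyl member.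

Now the transition states. Bond orders are Wiberg bond orders in the IAO basis and charges are IAO charges, at B3LYP-D3(BJ)/def2-SVP. The two new bonds to look at are C8-C11 at the carbon with the group, and then C2-C1 at the methylene end. The two members are about the same in the share of its change in bond order that C8-C11 has made, the share of its change in bond order that C2-C1 has made, the charge on C8 and the charge on C2, all at the transition state. The transition state is early in both members.

Back at the varied position, the charge on C11 at the transition state of the pentafluoroethyl member, -0.18 e, is more negative than that at the transition state of the methyl member, -0.09 e. At the methylene end, the methyl member shows a charge of -0.26 e on C1 at the transition state of the methyl member, and the pentafluoroethyl member shows a charge of -0.24 e on C1 at the transition state of the pentafluoroethyl member.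

At the end of the step, the reaction energy in electronic energy between the separate, relaxed molecules of the two sides at ωB97M-V/def2-TZVP//B3LYP-D3(BJ)/def2-SVP in the gas phase for the pentafluoroethyl member, -23.0 kcal/mol, is higher than that for the methyl member, -25.9 kcal/mol. Worth keeping beside that, the barrier in electronic energy above the separated molecules at B3LYP-D3(BJ)/def2-SVP in the gas phase for the methyl member, 9.7 kcal/mol, is lower than that for the pentafluoroethyl member, 11.8 kcal/mol.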